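Question: how far along its path does the saddle point of the step `C[C:3]#[N+:7][S-:5].CC[C:8]#[C:9]C(=O)OC>>CC[c:8]1[s:5][n:7][c:3](C)[c:9]1C(=O)OC` lie, and where does that place it among the steps of its class?

The groups on and next to the reacting atoms can be read off as drawn. In `C[C:3]#[N+:7][S-:5]` a methyl group sits on C3, and C3 is triply bonded to N7. N7 bears the formal positive charge and is bonded to S5, which bears the formal negative charge and carries no further group. In `CC[C:8]#[C:9]C(=O)OC` an ethyl group sits on C8 and a methyl ester group sits on C9, and C8 and C9 are joined by a triple bond. The carbonyl carbon of the ester stands directly next to C9, and the methylene carbon of the ethyl group stands directly next to C8. The two alkyne carbons therefore carry different groups, and the two ends of the nitrile sulfide differ as well: one is a carbon with a methyl group, the other a sulfur with none.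

The step drawn here, read from left to right, is a 1,3-dipolar cycloaddition of a nitrile sulfide to an alkyne.

Two bonds form in this step, C3-C9 and S5-C8. C3-C9 joins the carbon with the methyl group to the carbon with the ester group. S5-C8 joins the sulfur to the carbon with the ethyl group. No bond breaks as drawn, and the sulfur stays bonded to the nitrogen. C3-N7 and C9-C8, each drawn triple in the reactants, are bonds of the ring in the product. The product `CC[c:8]1[s:5][n:7][c:3](C)[c:9]1C(=O)OC` holds a five-membered ring of one sulfur, one nitrogen and three carbons. Going round it from the sulfur, the atoms are S5, N7, C3, C9 and C8, and C8 closes back onto S5. The product is drawn with no formal charge on any atom. Each group stays on the atom that bore it: C3 is bonded to N7, C9 and its methyl group; C9 to C3, C8 and the ester group; C8 to C9, S5 and the ethyl group.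

A bond's progress is the share made of its change in Wiberg bond order from end to end of the path; the energies, electronic, in the gas phase, at B3LYP-D3(BJ)/def2-SVP, count from the complex of the two partners. 14.3 kcal/mol up to the saddle point, -73.4 kcal/mol from end to end of the path. At the saddle point C3-C9 measures 2.40 Å (bond order 0.19) and S5-C8 measures 2.62 Å (bond order 0.27). The 205 steps of its class, computed alike, have a median of 18% for how far the two forming bonds have come at the saddle point, and eight of ten lie between 16% and 20%; here it is 19% on the mean: this step lies at the upper edge of that span, within a point of its end. Halved at the median of their reaction energies, -75.4 kcal/mol, these steps show a median of 17% at the saddle points of the more downhill half and of 19% in the other half: in this class the bonds have come less far at the saddle points of the more downhill steps; this step is of the less downhill half. Taken class by class, 87 classes computed alike: the classes' saddle points lie at a median of 27% in the third with the most downhill median reaction energies (-107.9 kcal/mol to -31.5 kcal/mol), 39% in the middle third, 51% in the third at the uphill end (-9.5 kcal/mol to +39.7 kcal/mol); this step's class, at -75.4 kcal/mol, belongs to the first third; for related steps textbooks know this direction, the more downhill the earlier the saddle point, as the Hammond postulate. In this step's class the bonds have come within 2 points of the class's median in eight of ten or more of the steps: so much to allow for on a next step of the class; less far the more downhill that next step is.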